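`CC[C:5](CC#N)([CH2:4]C)[S@:8](C)=[O:7]`

Which bonds have to be made and broken among H4-O7, H4-C4 and C5-S8 in `CC[C:5](CC#N)([CH2:4]C)[S@:8](C)=[O:7]>>CC/[C:5](CC#N)=[CH:4]/C.C[S:8][OH:7]`?

As drawn, from left to right, this step is a sulfoxide syn elimination.

H4-O7 is the new bond on the product side. H4-C4 and C5-S8 are gone from that side, and H4 passes from C4 to O7. C4-C5 rises to a double bond.

What is the molecule on the left? It is a sulfoxide whose sulfur, S8, is a stereocentre as drawn. S8 carries a methyl group, O7 and C5. C5 has four partners: S8, an ethyl group, a cyanomethyl group and C4. C4 is the methylene carbon of a second ethyl group, and it bears H4, one further hydrogen and a methyl group.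

What stands on the right? There are two separate molecules. One is a nitrile in which C5 bears the ethyl group and the cyanomethyl group, while C4 bears a methyl group and one hydrogen. As drawn, that methyl group stands trans to the ethyl group on C5. The other is methanesulfenic acid, in which S8 holds its methyl group and a single bond to O7, and O7 carries the former H4.

One set of geometries, optimised at B3LYP-D3(BJ)/def2-SVP, serves both levels; all energies are electronic energies in the gas phase; a reaction energy is the difference between the separate, relaxed molecules of the two sides.

At B3LYP-D3(BJ)/def2-SVP this step's reaction energy is 10.1 kcal/mol; at B3LYP-D3(BJ)/def2-TZVP it is 13.7 kcal/mol; that is a shift of +3.6 kcal/mol.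

Among the 121 steps counted for this class, the median shift is +4.7 kcal/mol and eight of ten fall between +2.9 kcal/mol and +6.1 kcal/mol; this step is among those counted and lies inside that span.

On a further step of the class, the estimate of the reaction energy at B3LYP-D3(BJ)/def2-TZVP is the value at B3LYP-D3(BJ)/def2-SVP plus 4.7 kcal/mol, allowing 1.8 kcal/mol, that span's farthest reach from its median; that margin is on the change of level alone.

For this step the rule yields 10.1 kcal/mol plus 4.7 kcal/mol, that is 14.8 kcal/mol, where B3LYP-D3(BJ)/def2-TZVP gives 13.7 kcal/mol, a gap of 1.1 kcal/mol, inside the margin; the rule aside, 3.6 kcal/mol separates the value at B3LYP-D3(BJ)/def2-SVP from the value at B3LYP-D3(BJ)/def2-TZVP.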